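Drawing first. In the alkene `CCC/[CH:5]=[CH:1]/C`, C1 carries a methyl group and C5 a propyl group, and each of these two carbons keeps one hydrogen. In the peracid `C[C:3](=[O:10])[O:9][OH:2]`, C3 carries a methyl group and a doubly bonded O10, and a chain runs on from C3 through O9 and O2 to H2. So O2 is the oxygen that bears the hydrogen, and it sits two bonds away from C3.

The whole step as drawn: `CCC/[CH:5]=[CH:1]/C.C[C:3](=[O:10])[O:9][OH:2]>>CCC[C@H:5]1[C@H:1](C)[O:2]1.C[C:3]([OH:10])=[O:9]`.

As drawn, from left to right, this step is an epoxidation of an alkene by a peracid (the Prilezhaev reaction).

C1-O2, C5-O2 and H2-O10 form, while O2-O9 and O2-H2 break. On the drawing, C1-C5 drops to a single bond, C3-O10 drops to a single bond and O9-C3 rises to a double bond. One product, `CCC[C@@H]1O[C@H]1C`, holds a three-membered ring; the other is the acid `CC(=O)O`.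

How high should this be from the structures alone? The forecaster judged that the methyl and propyl groups would push electron density into the double bond. It expected that push to bring the barrier below that of an unsubstituted alkene. The forecaster reasoned that the oxygen transfer would involve no charged intermediate, which would also keep the barrier down. The forecaster argued that the weak O2-O9 bond would be exchanged for two strong carbon-oxygen bonds. It expected this exchange to be strongly downhill even after paying for the three-membered ring and the lost carbon-carbon pi bond.

One convention for everything below: unless the sentence names something else, read every energy as electronic energy at ωB97M-V/def2-TZVP on geometries from B3LYP-D3(BJ)/def2-SVP in the gas phase and every barrier as measured from the separated molecules. The calculation finds a 20.7 kcal/mol barrier at ωB97M-V/def2-TZVP//B3LYP-D3(BJ)/def2-SVP in the gas phase, in electronic energy, above the separated molecules. On the height of the barrier, the blind forecast of 15.0 kcal/mol for the barrier in electronic energy above the separated molecules at ωB97M-V/def2-TZVP//B3LYP-D3(BJ)/def2-SVP in the gas phase was 5.7 kcal/mol too low.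

Same saddle point, other kinds of energy, beginning from that bare electronic value. Zero-point energy is the first correction, and here the saddle point stands at a 20.5 kcal/mol barrier at ωB97M-V/def2-TZVP//B3LYP-D3(BJ)/def2-SVP in the gas phase, in electronic energy with zero-point energy, above the separated molecules. The enthalpy of activation is the heat content of the saddle point minus that of the separated molecules, with vibrational and thermal motion included. For this step the calculation has a 20.5 kcal/mol barrier at ωB97M-V/def2-TZVP//B3LYP-D3(BJ)/def2-SVP in the gas phase, in enthalpy, above the separated molecules. Free energy comes next, and the harmonic treatment gives a 31.5 kcal/mol barrier at ωB97M-V/def2-TZVP//B3LYP-D3(BJ)/def2-SVP in the gas phase, in free energy (harmonic, 1 atm), above the separated molecules. Treating the low modes after Grimme brings a 32.8 kcal/mol barrier at ωB97M-V/def2-TZVP//B3LYP-D3(BJ)/def2-SVP in the gas phase, in free energy (low modes after Grimme, 1 atm), above the separated molecules. With the other standard state, the harmonic route ends in a 29.6 kcal/mol barrier at ωB97M-V/def2-TZVP//B3LYP-D3(BJ)/def2-SVP in the gas phase, in free energy (harmonic, 1 M), above the separated molecules. The low-mode route there ends in a 30.9 kcal/mol barrier at ωB97M-V/def2-TZVP//B3LYP-D3(BJ)/def2-SVP in the gas phase, in free energy (low modes after Grimme, 1 M), above the separated molecules.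

Then I keep the geometries and change the level of theory. Level after level on the same structures (the saddle point and the minima on both sides, from B3LYP-D3(BJ)/def2-SVP), the barrier in electronic energy above the separated molecules in the gas phase reads 9.4 kcal/mol at B3LYP-D3(BJ)/def2-SVP, 12.1 kcal/mol at B3LYP/6-31G(d), 20.6 kcal/mol at ωB97X-D/def2-TZVP and 20.7 kcal/mol at ωB97M-V/def2-TZVP. Against the geometry's own level, from B3LYP-D3(BJ)/def2-SVP to B3LYP/6-31G(d)//B3LYP-D3(BJ)/def2-SVP the barrier, counted from the separated molecules, rises by 2.7 kcal/mol; both barriers are in electronic energy in the gas phase. Likewise, from B3LYP-D3(BJ)/def2-SVP to ωB97X-D/def2-TZVP//B3LYP-D3(BJ)/def2-SVP the barrier, counted from the separated molecules, rises by 11.2 kcal/mol; both barriers are in electronic energy in the gas phase.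

Last, where the step leads. The step shows a -52.0 kcal/mol reaction energy at ωB97M-V/def2-TZVP//B3LYP-D3(BJ)/def2-SVP in the gas phase, in electronic energy, between the separate, relaxed molecules of the two sides. The blind forecast of -57.0 kcal/mol for the reaction energy in electronic energy between the separate, relaxed molecules of the two sides at ωB97M-V/def2-TZVP//B3LYP-D3(BJ)/def2-SVP in the gas phase was 5.0 kcal/mol too low. The path has a -58.9 kcal/mol reaction energy at ωB97M-V/def2-TZVP//B3LYP-D3(BJ)/def2-SVP in the gas phase, in electronic energy, between the minima at the two ends of the path. The geometry's own level shows a -58.8 kcal/mol reaction energy at B3LYP-D3(BJ)/def2-SVP in the gas phase, in electronic energy, between the minima at the two ends of the path.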